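An ethoxy group sits on the one saturated carbon of a four-membered ring, and the other ring members are two alkene carbons and a sulfur atom. With labels on the reacting atoms, the step is `CCO[C@@H:2]1[CH:9]=[CH:5][S:6]1>>CCO/[CH:2]=[CH:9]/[CH:5]=[S:6]`. The ethoxy-bearing carbon C2 is bonded to S6 and C9, the ring double bond joins C9 and C5, and C5 is bonded to S6. Going to the drawn product, S6-C2 breaks, so the ring is open; C9-C2 rises to a double bond, C5-C9 drops to a single bond and S6-C5 rises to a double bond. The ethoxy group stays on C2, now at one end of an open chain with sulfur at the other. As drawn, from left to right, this step is a four-electron ring opening of a 2H-thiete.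

How high is the barrier to this opening, and what is meant by that number? Does it stay the same when the kind of energy, the level of theory or the medium is changed? And where does the step end, relative to its start?

Energies are given in electronic energy at ωB97M-V/def2-TZVP//B3LYP-D3(BJ)/def2-SVP in the gas phase and a barrier is counted from the reactant at its lowest located minimum, unless something else is named. For the bare electronic energy of the saddle point, the calculation gives a barrier that comes to 12.1 kcal/mol above the reactant at its lowest located minimum, in electronic energy at ωB97M-V/def2-TZVP//B3LYP-D3(BJ)/def2-SVP in the gas phase. Zero-point energy is the vibrational energy that a molecule retains even in its lowest vibrational state. With that term included, the step has a barrier that comes to 11.6 kcal/mol above the reactant at its lowest located minimum, in electronic energy with zero-point energy at ωB97M-V/def2-TZVP//B3LYP-D3(BJ)/def2-SVP in the gas phase. Enthalpy comes next, with a barrier that comes to 11.3 kcal/mol above the reactant at its lowest located minimum, in enthalpy at ωB97M-V/def2-TZVP//B3LYP-D3(BJ)/def2-SVP in the gas phase. The free energy of the same saddle point comes out as a barrier that comes to 11.8 kcal/mol above the reactant at its lowest located minimum, in free energy (harmonic, 1 atm) at ωB97M-V/def2-TZVP//B3LYP-D3(BJ)/def2-SVP in the gas phase. The treatment of the low modes enters next and yields a barrier that comes to 11.7 kcal/mol above the reactant at its lowest located minimum, in free energy (low modes after Grimme, 1 atm) at ωB97M-V/def2-TZVP//B3LYP-D3(BJ)/def2-SVP in the gas phase. The standard state comes last among the kinds of energy: the harmonic treatment has a barrier that comes to 11.8 kcal/mol above the reactant at its lowest located minimum, in free energy (harmonic, 1 M) at ωB97M-V/def2-TZVP//B3LYP-D3(BJ)/def2-SVP in the gas phase. The low-mode treatment, in the same standard state, has a barrier that comes to 11.7 kcal/mol above the reactant at its lowest located minimum, in free energy (low modes after Grimme, 1 M) at ωB97M-V/def2-TZVP//B3LYP-D3(BJ)/def2-SVP in the gas phase.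

The energy method can be exchanged while the structures stay fixed. Level after level on the same structures (the saddle point and the minima on both sides, from B3LYP-D3(BJ)/def2-SVP), the barrier in electronic energy above the reactant at its lowest located minimum in the gas phase reads 6.7 kcal/mol at B3LYP-D3(BJ)/def2-SVP, 6.5 kcal/mol at B3LYP-D3(BJ)/6-31G(d), 11.1 kcal/mol at ωB97X-D/6-311+G(d,p), 11.6 kcal/mol at ωB97X-D/def2-TZVP and 12.1 kcal/mol at ωB97M-V/def2-TZVP. Staying with the same functional, in electronic energy in the gas phase, the change from B3LYP-D3(BJ)/def2-SVP to B3LYP-D3(BJ)/6-31G(d)//B3LYP-D3(BJ)/def2-SVP moves the barrier, counted from the reactant at its lowest located minimum, by 0.2 kcal/mol: the two values count as about the same. With a change of functional, in electronic energy in the gas phase, the change from B3LYP-D3(BJ)/def2-SVP to ωB97X-D/6-311+G(d,p)//B3LYP-D3(BJ)/def2-SVP raises the barrier, counted from the reactant at its lowest located minimum, by 4.4 kcal/mol. For the same functional on another basis set, in electronic energy in the gas phase, the change from B3LYP-D3(BJ)/def2-SVP to ωB97X-D/def2-TZVP//B3LYP-D3(BJ)/def2-SVP raises the barrier, counted from the reactant at its lowest located minimum, by 4.9 kcal/mol.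

Continuum solvent comes last among the variations: the barrier, counted from the reactant at its lowest located minimum, falls by 1.1 kcal/mol on the way from the gas phase into a conductor-like polarizable continuum model of toluene, at B3LYP-D3(BJ)/def2-SVP, in electronic energy. For the second solvent, the barrier, counted from the reactant at its lowest located minimum, falls by 2.2 kcal/mol on the way from the gas phase into a conductor-like polarizable continuum model of acetonitrile, at B3LYP-D3(BJ)/def2-SVP, in electronic energy. Finally, the barrier, counted from the reactant at its lowest located minimum, falls by 2.3 kcal/mol on the way from the gas phase into the SMD (solvation model based on density) continuum model of acetonitrile, at B3LYP-D3(BJ)/def2-SVP, in electronic energy.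

The step has a reaction energy of -8.6 kcal/mol between the minima at the two ends of the path, in electronic energy at ωB97M-V/def2-TZVP//B3LYP-D3(BJ)/def2-SVP in the gas phase. The path shows a reaction energy of -14.6 kcal/mol between the minima at the two ends of the path, in electronic energy at B3LYP-D3(BJ)/def2-SVP in the gas phase.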